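Which bonds have to be made and broken between the labelled atoms in `CC(=O)c1ccc([C:7]2=[CH:4][C:3](=[O:1])[C:2](=[O:5])[N:8]2C)cc1>>CC(=O)c1ccc(/[C:7]([CH:4]=[C:3]=[O:1])=[N:8]\C)cc1.[C-:2]#[O+:5]`?

The step drawn here, read from left to right, is a loss of carbon monoxide from a pyrrole-2,3-dione to an imidoylketene.

N8-C2 and C2-C3 break, and the drawing holds no new link between atoms that were apart. Both broken bonds end at C2, the ring carbon that carries O5 as a carbonyl group. The reactant `CC(=O)c1ccc([C:7]2=[CH:4][C:3](=[O:1])[C:2](=[O:5])[N:8]2C)cc1` is a five-membered ring of N8, C2, C3, C4 and C7, in which C3 is another carbonyl carbon, bearing O1, next to C2. C4 carries one hydrogen and is joined to C7 by the ring's carbon-carbon double bond. C7 carries a phenyl ring with an acetyl group para to it, and N8 carries a methyl group. In the open-chain product `C/[N:8]=[C:7](/[CH:4]=[C:3]=[O:1])c1ccc(C(C)=O)cc1`, N8-C7 rises to a double bond. C4-C7 drops to a single bond, and C3-C4 rises to a double bond, leaving C3 with double bonds to C4 and to O1 as the ketene group. C2 and O5 leave as `[C-:2]#[O+:5]`, carbon monoxide, drawn with a triple bond between them, a negative formal charge on C2 and a positive one on O5.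

No structure was relaxed in a solvent model: each such model acts on the gas-phase geometries as they are; every barrier here is an electronic energy at B3LYP-D3(BJ)/def2-SVP; the zero of every barrier is the reactant at its lowest located minimum. For this step a barrier of 50.4 kcal/mol in a conductor-like polarizable continuum model of acetonitrile stands beside one of 52.1 kcal/mol in the SMD (solvation model based on density) continuum model of acetonitrile, a shift of +1.7 kcal/mol with the change of model. Among the steps counted for the class, 245 in all, eight of ten shifts lie from +1.3 kcal/mol to +1.9 kcal/mol, around a median of +1.6 kcal/mol; this step, itself counted, lies within that span. Where a further step of this class comes in, add 1.6 kcal/mol to the value in the conductor-like model of acetonitrile, and the result estimates that step's barrier in the SMD model of acetonitrile; the margin that goes with the estimate is 0.3 kcal/mol, the span's greatest distance from the median; the margin is as wide as the shift scatters in the class and says nothing of a model's accuracy. On the present step 50.4 kcal/mol plus 1.6 kcal/mol comes out at 52.0 kcal/mol, beside 52.1 kcal/mol computed in the SMD model of acetonitrile, a distance of 0.1 kcal/mol, inside the margin; had nothing been added, 1.7 kcal/mol would lie between the two.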